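`Cl[C:5]#[N+:1][O-:7].CO/[CH:9]=[CH:8]/C=O`

Let us start with the bonds. Two new bonds have to be made, C5-C9 and O7-C8, and nothing is broken outright. We write the two partners side by side: `Cl[C:5]#[N+:1][O-:7]` and `CO/[CH:9]=[CH:8]/C=O`. In one partner C5 carries the chlorine and is tied to N1 by a triple bond as drawn, and N1 carries O7, with a formal plus on nitrogen and a formal minus on oxygen. In the other, C9 bears the methoxy group and C8 bears the aldehyde group, and these two carbons share a double bond.

Now the product, `CO[C@H:9]1[C:5](Cl)=[N:1][O:7][C@@H:8]1C=O`. We trace its ring: C9, C5, N1, O7, C8, and back to C9. That is a five-membered ring as drawn. The bond C5-N1 drops to a double bond. The bond C9-C8 drops to a single bond. Chlorine stays on C5, methoxy on C9, the aldehyde group on C8.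

What do we want to know, then? How high does the energy stand near the top of the path, and how high is the barrier? Where on the path does the transition state sit? Do the two new bonds change together, or one after the other? And where do the atoms stand when the ring is closing at the product end?

We need conventions on the board, and we write them once. For energies: unless something else is named, an energy here is an electronic energy at B3LYP-D3(BJ)/def2-SVP in the gas phase, and a barrier is counted from the complex of the two partners. For the electronic bookkeeping: charges are IAO charges and bond orders are Wiberg bond orders in the IAO basis.

We walk from the reactant end. The things to watch are the two gaps, carbon to carbon and oxygen to carbon, at the two ends of the three-atom unit C5, N1, O7. In the calculation, at 24% of the stretch of the path in which the bonds change the electronic energy at B3LYP-D3(BJ)/def2-SVP in the gas phase is 12.3 kcal/mol above the complex of the two partners, with C5-C9 at 2.20 Å (bond order 0.25), O7-C8 at 2.44 Å (0.14).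

Where is the top from here? On the computed path the transition state comes at 31% of the stretch of the path in which the bonds change. The reacting atoms there form a ring of five atoms, and the aldehyde's carbonyl group is s-cis to the reacting double bond C9-C8. For the height, the path's own level gives a barrier of 12.8 kcal/mol in electronic energy above the complex of the two partners at B3LYP-D3(BJ)/def2-SVP in the gas phase. A single-point energy on the same geometries yields a barrier of 16.6 kcal/mol in electronic energy above the complex of the two partners at ωB97M-V/def2-TZVP//B3LYP-D3(BJ)/def2-SVP in the gas phase.

Next comes the question of sequence. We look at where each new bond passes its midpoint of change. For the carbon-carbon contact, C5-C9 is half changed at 40% of the stretch of the path in which the bonds change. For the oxygen-carbon contact, O7-C8 is half changed at 58% of that stretch. As for the sequence as a whole, along the path C5-C9 changes before O7-C8.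

That leaves the product end. What to look at now is the same pair of distances, together with the energy relative to our starting complex. Close to the end of the computed path, at 99% of the stretch of the path in which the bonds change the electronic energy at B3LYP-D3(BJ)/def2-SVP in the gas phase is 25.2 kcal/mol below the complex of the two partners, with C5-C9 at 1.54 Å (bond order 0.94), O7-C8 at 1.59 Å (0.84).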